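What barrier does the step `c1([N+]([O-])=O)ccc(cc1)/C=C1\SC(N(C1=O)[CH2:6]CN)=O.c1ccc2c(c1)C(=O)[N:8](C2=O)[O:9]>>C(=C1\C(=O)N(C(=O)S1)[CH:6]CN)/c1ccc(cc1)[N+](=O)[O-].O=C1[N:8](C(=O)c2c1cccc2)[OH:9]` face, and how long are C6-H6 and H6-O9 at its transition state?

The forecaster judged the oxygen of the phthalimide oxyl to be an electrophilic radical centre. In kind, the step is a hydrogen atom transfer to the phthalimide N-oxyl radical. The forecaster reasoned that the nitrogen lone pair next to C6 would give the carbon radical some help. It thought this stabilisation would be much weaker than in a simple amine because two flanking carbonyl groups should share that lone pair. The forecaster argued that the imide nitrogen would withdraw electron density from C6. That should make C6 a poor partner for an electrophilic radical and should reduce polar stabilisation of the transition state. The forecaster expected the neighbouring aminomethyl group to add little conjugative stabilisation. The forecaster judged the H6-O9 bond to be fairly weak for its kind and somewhat weaker than the C6-H6 bond, so the step should be uphill. The forecaster assumed that this step would carry an intrinsic barrier of its own. It reasoned that part of the binding between the two partners would be lost at the transition state. The forecaster concluded that an uphill step should have a late transition state, with H6 nearer to O9 than to C6. C6-H6 should be stretched from its length in the reactant, and H6-O9 should stay above its final length.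

Behind both energies and geometries stands a neural network potential, OrbMol v2. The potential approximates ωB97M-V with def2-TZVPD. A small network taught on similar steps at the potential's target DFT level corrected the electronic energies. Throughout, numbers mean gas-phase free energy (298 K, 1 atm, low modes after Grimme), counted from the partners' complex. For the height of this step, the calculation shows an activation barrier of 19.5 kcal/mol. The blind forecast of 15.0 kcal/mol for the barrier came out 4.5 kcal/mol too low. The energy balance of the step is a 6.1 kcal/mol reaction energy between the minima at either end, with the products together as one complex. The start is one located arrangement of the partners, in one conformer, which need not be the lowest.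

On the oxyl side, the optimised structures show N8-O9 of length 1.25 Å at the reactant end of the path, an N8-O9 distance of 1.33 Å in the transition structure and an N8-O9 distance of 1.36 Å at the product end. The bond to be broken comes next: the reactant has C6-H6 at 1.09 Å at the reactant end and the saddle point a C6-H6 distance of 1.32 Å in the transition state. The guess of 1.33 Å for C6-H6 came out 0.01 Å too long. For the new bond, the product has H6-O9 of length 1.00 Å at the end of the path and the saddle point an H6-O9 distance of 1.21 Å at the transition state. The forecast of 1.19 Å for H6-O9 proved 0.02 Å too short. The drawing leaves out a hydrogen bond from the former H6 to a nitrogen (two bonds from C6), present at the end. The correction enters the electronic energy only, and the thermal terms are the potential's own.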